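Start with the groups that sit on the reacting atoms, and read them off the reaction as drawn: `O=[N+]([O-])c1ccc([N:5]=[N+:8]=[N-:1])cc1.NC(=O)[CH:3]=[CH2:4]>>NC(=O)[C@@H:3]1[N:5](c2ccc([N+](=O)[O-])cc2)[N:8]=[N:1][CH2:4]1`. The step drawn here, read from left to right, is a 1,3-dipolar cycloaddition of an azide to an alkene.

What does the azide carry? On the left stands a benzene ring with a nitro group on one carbon and, on the carbon opposite, the chain of three nitrogens. N5 is the nitrogen attached to that ring. N8, in the middle of the chain, bears a formal plus charge, and N1, at its end, bears a formal minus charge. Both links of the chain are drawn as double bonds.

And the partner? It is acrylamide, a primary amide with its carbonyl carbon attached to C3. C3 carries that amide group and one hydrogen. C4 is a methylene end, with two hydrogens and nothing else beyond its double bond to C3.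

Which atoms meet? N5, the nitrogen with the aryl group, meets C3, the carbon with the amide group, and N1 meets C4. N5-C3 forms and N1-C4 forms, so two bonds form in the same step. C3-C4 drops to a single bond, and N5-N8 drops to a single bond. N1-N8 is drawn as a double bond on both sides of the arrow. Do the nitro group and the amide group change any bond as drawn? No: none of their atoms is among those that do, and no hydrogen moves.

The product has a new five-membered ring of C3, N5, N8, N1 and C4. In it, N5 bears the nitrophenyl group, C3 is a drawn stereocentre with the amide group and one hydrogen, and N8 and N1 carry no formal charge.

Both barriers count from the separated molecules, at B3LYP-D3(BJ)/def2-SVP in the gas phase, with geometries and harmonic frequencies of that level; in this class two molecules meet at the saddle point. Added here is the change in zero-point energy, the energy that a molecule's vibrations keep even at absolute zero. 10.6 kcal/mol in electronic energy, 11.8 kcal/mol with zero-point energy: a correction of +1.2 kcal/mol. Over 470 counted reactions of the class: a median of +1.1 kcal/mol, +0.9 kcal/mol to +1.4 kcal/mol for four in five. A margin of 0.3 kcal/mol around the electronic barrier plus 1.1 kcal/mol took in at least four in five of these reactions: keep it for a further reaction. This reaction's own sum, 11.7 kcal/mol, misses the computed 11.8 kcal/mol by 0.1 kcal/mol: inside the margin. On the same geometries the more reliable ωB97M-V/def2-TZVP gives this step an electronic barrier of 17.9 kcal/mol.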